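B: Where between reactant and product does the saddle point of this step stand?

A: Start from the drawing: `CO[C:1](=[O:2])[CH-:6][N+:9]#[C:5]c1ccncc1>>CO[c:1]1[o:2][c:5](-c2ccncc2)[n:9][cH:6]1`

As drawn, from left to right, this step is a ring closure of a C-acyl nitrile ylide to an oxazole.

B: What has to happen to the atoms?

A: One new bond is drawn: C5-O2 forms, between the carbonyl oxygen of the ester group and the carbon that carries the pyridine ring. C5 is triply bonded to N9, which carries the formal plus charge. N9 is joined to C6, the carbon with the formal minus charge and one hydrogen. C6 holds the ester carbon C1, and C1 also bears the methoxy group. The product holds a five-membered ring. Its atoms are C1, O2, C5, N9 and C6.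

B: And C6-C1, C5-N9 and C1-O2, which stand in that ring? How far has each moved at the transition state, and how far apart are O2 and C5 there?

A: By bond order is meant the Wiberg bond order in the IAO basis, by charge the IAO charge, at B3LYP-D3(BJ)/def2-SVP. The calculation has a C5-O2 distance of 2.26 Å at the transition state, and the path closes on a C5-O2 distance of 1.38 Å at the product end of the path. C5-O2 stands at 18% of its change in bond order at the transition state, with a C5-O2 bond order of 0.22. The optimised structure at that point has a C6-C1 bond order of 1.18, a C5-N9 bond order of 2.09 and a C1-O2 bond order of 1.54.

B: Does the charge on C5 or O2 shift on the way to the transition state?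

A: On that stretch the path carries 0.09 e on C5 at the reactant end of the path, then 0.22 e on C5 at the transition state. Beside it stand -0.49 e on O2 at the reactant end of the path, then -0.50 e on O2 at the transition state.

B: Then back to my question: where does that place the saddle point?

A: The saddle point is early, and the path runs in one stage.

B: How high is the climb, and where does the step end?

A: The setting, unless another is named: electronic energy, ωB97M-V/def2-TZVP//B3LYP-D3(BJ)/def2-SVP, the gas phase, with a barrier measured from the reactant at its lowest located minimum. The calculation puts the step at a 5.4 kcal/mol barrier above the reactant at its lowest located minimum, in electronic energy at ωB97M-V/def2-TZVP//B3LYP-D3(BJ)/def2-SVP in the gas phase. It closes with a reaction energy of -32.2 kcal/mol between the reactant and the product, each at its lowest located minimum, in electronic energy at ωB97M-V/def2-TZVP//B3LYP-D3(BJ)/def2-SVP in the gas phase.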